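A: Start at the reactant end of the path, with the reaction as drawn: `CC(=O)/[C:10]([CH-:3][N+:8](C)=[CH2:4])=[C:5](\C)[CH3:7]>>CC(=O)/[C:10](=[CH:3]/[N:8](C)[CH3:4])[C:5](C)=[CH2:7]`.

B: What does the left side hold?

A: C3 carries the formal negative charge and N8 the formal positive charge. N8 is double-bonded to the methylene carbon C4 and also bears a methyl group. C3 is joined to C10, which bears an acetyl group and is double-bonded to C5. C5 bears two methyl groups, and one of them, C7, holds H7.

B: And the right side?

A: Both formal charges are gone. C4 is a methyl group on N8, with H7 among its hydrogens, and N8 now bears two methyl groups. C3 is double-bonded to C10 and C5 to C7, with a single bond between C5 and C10. The acetyl group stays on C10, and the remaining methyl group stays on C5.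

B: Then name the step.

A: As drawn, from left to right, this step is a [1,6] shift of hydrogen from a methyl group, cis to the dipole on the far carbon of the vinyl group, to the methylene end of a vinyl azomethine ylide, giving an N-methyl-1-aminodiene.

B: Which bonds have to change?

A: H7-C7 breaks and H7-C4 forms. The chain between the two carbons runs C7, C5, C10, C3, N8, C4, which makes six atoms. In the drawing, C7-C5 rises to a double bond, C5-C10 drops to a single bond, C10-C3 rises to a double bond and N8-C4 drops to a single bond.

B: Which setting do the numbers carry?

A: The setting, unless another is named: electronic energy, B3LYP-D3(BJ)/def2-SVP, the gas phase, with a barrier measured from the minimum at the reactant end of the path. By bond order is meant the Wiberg bond order in the IAO basis, by charge the IAO charge.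

B: Where does H7 stand between C7 and C4 at the opening point of the stretch?

A: Once 4% of the stretch of the path in which the bonds change lies behind, the electronic energy at B3LYP-D3(BJ)/def2-SVP in the gas phase has come to 0.8 kcal/mol above the minimum at the reactant end of the path; H7-C4 measures 1.94 Å (bond order 0.11), H7-C7 measures 1.14 Å (0.83).

B: How high is the barrier?

A: The calculation gives a barrier of 2.5 kcal/mol at B3LYP-D3(BJ)/def2-SVP in the gas phase, in electronic energy, above the minimum at the reactant end of the path. Beside it stands a barrier of 5.4 kcal/mol at ωB97M-V/def2-TZVP//B3LYP-D3(BJ)/def2-SVP in the gas phase, in electronic energy, above the minimum at the reactant end of the path.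

B: Where does the transition state lie?

A: The transition state lies at 40% of the stretch of the path in which the bonds change.

B: How far have the forming and breaking bonds changed there?

A: The two forming and breaking bonds have made 30% of their change in bond order at the transition state, on average: by that measure (under 40% early, over 60% late) it is early; where it lies on the way, in per cent of the stretch, is another measure. The path has a single stage.

B: Which carbon holds H7 at the next point, C7 or C4?

A: Once 75% of the stretch of the path in which the bonds change lies behind, the electronic energy at B3LYP-D3(BJ)/def2-SVP in the gas phase has come to 13.5 kcal/mol below the minimum at the reactant end of the path; H7-C4 measures 1.12 Å (bond order 0.83), H7-C7 measures 1.75 Å (0.11). The point at 75% of that stretch is not the path's end: its energy stands 13.9 kcal/mol above the minimum at the product end of the path. The step comes out with a -27.4 kcal/mol reaction energy at B3LYP-D3(BJ)/def2-SVP in the gas phase, in electronic energy, between the minima at the two ends of the path.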